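Two bonds have to be made in `O=c1o[cH:9][cH:2][cH:3][c:7]1Cl.[CH:4]#[CH:6]>>O=C1O[C@@H:9]2[CH:2]=[CH:3][C@@:7]1(Cl)[CH:4]=[CH:6]2`: C7-C4 and C9-C6. The step drawn here, read from left to right, is a Diels-Alder reaction of a 2-pyrone with an alkyne. Of bonds to be broken the drawing has none.

The reactant ring of `O=c1o[cH:9][cH:2][cH:3][c:7]1Cl` has six atoms. Going round it from the carbonyl carbon, one meets the ring oxygen, C9, C2, C3 and C7, and C7 closes back onto the carbonyl carbon. C9, C2 and C3 each carry a hydrogen; C7 carries the chlorine. The alkyne `[CH:4]#[CH:6]` has two carbons, C4 and C6, each with one hydrogen.

C4 goes to C7 and C6 goes to C9, so the two ring carbons that take up the alkyne are the one next to the carbonyl carbon and the one next to the ring oxygen. In the product `O=C1O[C@H:9]2[CH:6]=[CH:4][C@:7]1(Cl)[CH:3]=[CH:2]2`, C7 and C9 are linked through C3 and C2, through C4 and C6, and through the carbonyl carbon and the ring oxygen. Both are drawn as stereocentres. C7 keeps its chlorine and C9 keeps its hydrogen. The drawn structures ask for other changes as well: C3-C2 rises to a double bond, C7-C3 and C2-C9 drop to single bonds, and C4-C6, a triple bond in the alkyne, ends as a double bond.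

Now the path itself. Energies are given in electronic energy at B3LYP-D3(BJ)/def2-SVP in the gas phase, unless something else is named, and a barrier is counted from the complex of the two partners. By bond order is meant the Wiberg bond order in the IAO basis, by charge the IAO charge.

Where do the pairs C7 and C4, C9 and C6 stand on the way up? 25% into the stretch of the path in which the bonds change, the electronic energy at B3LYP-D3(BJ)/def2-SVP in the gas phase stands at 20.0 kcal/mol above the complex of the two partners; C7-C4 is 2.43 Å long (bond order 0.14), C9-C6 is 2.32 Å long (0.18).

Where does the transition state lie? The transition state lies at 41% of the stretch of the path in which the bonds change. How high does it stand? The calculation finds a barrier in electronic energy above the complex of the two partners at B3LYP-D3(BJ)/def2-SVP in the gas phase that comes to 23.6 kcal/mol. Beside it stands a barrier in electronic energy above the complex of the two partners at ωB97M-V/def2-TZVP//B3LYP-D3(BJ)/def2-SVP in the gas phase that comes to 25.5 kcal/mol.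

How far have the bond changes come at that point? Judged by how far the bond changes have come at the transition state, 34% on average (under 40% early, over 60% late), the transition state is early; the per cent of the stretch says where it lies on the way, which is another measure. The path has a single stage.

What do C7-C4 and C9-C6 show on the other side of the transition state? 73% into the stretch of the path in which the bonds change, the electronic energy at B3LYP-D3(BJ)/def2-SVP in the gas phase stands at 2.9 kcal/mol above the complex of the two partners; C7-C4 is 1.98 Å long (bond order 0.71), C9-C6 is 1.77 Å long (0.83). The point at 73% of that stretch is not the path's end: its energy stands 34.0 kcal/mol above the minimum at the product end of the path. For the step as a whole the calculation gives a reaction energy of -31.1 kcal/mol in electronic energy between the minima at the two ends of the path at B3LYP-D3(BJ)/def2-SVP in the gas phase.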